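`CCC(=O)[N-:8][N+:7](C)=[CH2:6].FC[C:2]#[CH:4]`

C6-C2 and N8-C4 are the two bonds that have to form in `CCC(=O)[N-:8][N+:7](C)=[CH2:6].FC[C:2]#[CH:4]>>CCC(=O)[N:8]1[N:7](C)[CH2:6][C:2](CF)=[CH:4]1`. No bond has to break outright: C6-N7 drops to a single bond, and the triple bond C2-C4 ends as a double bond. As drawn, from left to right, this step is a 1,3-dipolar cycloaddition of an azomethine imine to an alkyne. Partner A is `[CH2:6]=[N+:7](C)[N-:8]C(=O)CC`, which bears C6, N7 and N8, and partner B is `[CH:4]#[C:2]CF`, which bears C2 and C4.

In partner A the methylene end C6 is bonded to N7, which carries a methyl group, and N8 carries a propanoyl group. In partner B, C2 bears the fluoromethyl group and C4 bears a hydrogen atom. C6 is thus joined to the substituted alkyne carbon and N8 to the terminal one. The drawn product holds a five-membered ring.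

What is open can be put as questions. How long are the new contacts at the saddle point? Has one of them come further than the other? Which partner gives up electrons? How high is the climb, and where does the step end?

The optimised saddle point, with a single imaginary frequency of 298i cm-1, shows lengths of 2.35 Å for C6-C2 and 2.22 Å for N8-C4 at the transition state. At the other end of the path the calculation has C6-C2 measuring 1.51 Å at the product end of the path and N8-C4 measuring 1.40 Å. The bond orders are of Wiberg's kind, in the IAO basis and the charges are IAO charges, at B3LYP-D3(BJ)/def2-SVP. The two new bonds show a C6-C2 bond order of 0.24 at the transition state and an N8-C4 bond order of 0.27. The two bonds of the starting partners show a C6-N7 bond order of 1.49 and a C2-C4 bond order of 2.54. On average the two forming bonds stand at 24% of their change in bond order, and at the transition state, N8-C4 and C6-C2 are about equally far along. This is an early transition state, and the path runs in one stage.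

Turning to the flow of electrons, the frontier orbitals offer two possible pairings, and the gap from the HOMO of partner A to the LUMO of partner B at B3LYP-D3(BJ)/def2-SVP, 6.2 eV, and the gap from the HOMO of partner B to the LUMO of partner A at B3LYP-D3(BJ)/def2-SVP, 6.1 eV, are about the same. In the computed structure, partner A has given up 0.09 e of charge at the transition state, and partner B has taken up 0.09 e of charge at the transition state.

That leaves the energy. What follows is free energy (low modes after Grimme, 1 M) at ωB97M-V/def2-TZVP on geometries from B3LYP-D3(BJ)/def2-SVP in the gas phase, with each barrier counted from the complex of the two partners, wherever nothing else is named. The calculation gives a barrier that comes to 13.9 kcal/mol in free energy (low modes after Grimme, 1 M) above the complex of the two partners at ωB97M-V/def2-TZVP//B3LYP-D3(BJ)/def2-SVP in the gas phase. The step closes with a -53.9 kcal/mol reaction energy in free energy (low modes after Grimme, 1 M) between the minima at the two ends of the path at ωB97M-V/def2-TZVP//B3LYP-D3(BJ)/def2-SVP in the gas phase.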